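`C[N:4]=[O:5].O[CH:1]([OH:7])[CH3:2]`

The bonds that change lie in a ring of six atoms at the saddle point: C1, C2, H2, O5, N4 and O7. The two partners are `C[N:4]=[O:5]`, with a double bond between N4 and O5, and `O[CH:1]([OH:7])[CH3:2]`, in which C1 carries two hydroxyl groups and C2 is a methyl carbon bearing H2. Reading the drawn structures forward, C2-H2 breaks and H2-O5 forms, so the hydrogen passes from carbon to the oxygen of the nitroso group. C1-O7 breaks and O7-N4 forms, so one hydroxyl group passes from C1 to nitrogen. N4-O5 drops to a single bond, and C1-C2 rises to a double bond. The products are `O[CH:1]=[CH2:2]` and `C[N:4]([OH:5])[OH:7]`.

The saddle point and the minima on both sides were optimised at B3LYP-D3(BJ)/def2-SVP; every other level enters as a single point on those geometries. Two questions are open. How high is the barrier of this step at each of the levels applied? By how much does the number move when the level is changed?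

On conventions, energies are given in electronic energy at B3LYP-D3(BJ)/def2-SVP in the gas phase, unless something else is named, and a barrier is counted from the separated molecules. For the climb to the saddle point the calculation gives a barrier of 61.5 kcal/mol in electronic energy above the separated molecules at B3LYP-D3(BJ)/def2-SVP in the gas phase. With the same functional and basis set, and the dispersion term left out, the calculation gives a barrier of 65.4 kcal/mol in electronic energy above the separated molecules at B3LYP/def2-SVP//B3LYP-D3(BJ)/def2-SVP in the gas phase. With the other functional and the other basis set it gives a barrier of 71.8 kcal/mol in electronic energy above the separated molecules at ωB97M-V/def2-TZVP//B3LYP-D3(BJ)/def2-SVP in the gas phase.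

The reaction energies are a separate matter. At the geometry's own level the calculation gives a reaction energy of 29.3 kcal/mol in electronic energy between the separate, relaxed molecules of the two sides at B3LYP-D3(BJ)/def2-SVP in the gas phase. The first single point yields a reaction energy of 29.1 kcal/mol in electronic energy between the separate, relaxed molecules of the two sides at B3LYP/def2-SVP//B3LYP-D3(BJ)/def2-SVP in the gas phase. The second single point yields a reaction energy of 29.2 kcal/mol in electronic energy between the separate, relaxed molecules of the two sides at ωB97M-V/def2-TZVP//B3LYP-D3(BJ)/def2-SVP in the gas phase.

What remains are the shifts of the barrier against the geometry's own level, in the same order of levels. According to the calculation, going from B3LYP-D3(BJ)/def2-SVP to B3LYP/def2-SVP//B3LYP-D3(BJ)/def2-SVP, in electronic energy in the gas phase, raises the barrier, counted from the separated molecules, by 3.9 kcal/mol. For the remaining level, going from B3LYP-D3(BJ)/def2-SVP to ωB97M-V/def2-TZVP//B3LYP-D3(BJ)/def2-SVP, in electronic energy in the gas phase, raises the barrier, counted from the separated molecules, by 10.3 kcal/mol.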